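I start at the reactant end, with every bond still as drawn. One partner is `CC(=O)/[CH:8]=[N+:6](/C)[O-:1]`. In it C8 is double-bonded to N6. N6 carries a methyl group and a formal positive charge. O1 sits on N6 with a formal negative charge. C8 also bears an acetyl group. The other partner is `CC(=O)O[CH:5]=[CH2:7]`. Here C5 and C7 share a double bond. C5 carries the acetoxy group. C7 is a plain methylene end.

Now the product, `CC(=O)O[C@@H:5]1[C@H:8](C(C)=O)[N:6](C)[O:1][CH2:7]1`. I trace the ring: C5, C8, N6, O1, C7, and round to C5 again. Five atoms, all joined by single bonds. So I know what has to happen. C8-C5 forms. O1-C7 forms. C8-N6 drops to a single bond. C5-C7 drops to a single bond. At the saddle point the reacting atoms form a ring of five, and the arrangement is exo, with the carbonyl of the acetyl group on C8 s-trans to the C8-N6 double bond.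

I write down what is open. How many stages does the path have? Where on it does the transition state lie? How long are the two new bonds at points on either side of the top? How high is the barrier?

I need conventions for that. On bonds: by bond order is meant the Wiberg bond order in the IAO basis. On energies: unless something else is named, an energy here is an electronic energy at B3LYP-D3(BJ)/def2-SVP in the gas phase, and a barrier is counted from the complex of the two partners.

The stages come to hand at once: the path has a single stage.

I walk in from the reactant side and stop on the climb. What I look at is the pair of gaps, carbon to carbon and oxygen to carbon. In the calculation, 25% into the stretch of the path in which the bonds change, the electronic energy at B3LYP-D3(BJ)/def2-SVP in the gas phase stands at 12.4 kcal/mol above the complex of the two partners; C8-C5 is 2.53 Å long (bond order 0.11), O1-C7 is 2.29 Å long (0.14).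

I go on toward the top. Where is it? By the computed path, the transition state lies at 54% of the stretch of the path in which the bonds change. I also want a verdict that goes by the bonds themselves, and judged by how far the bond changes have come, the transition state is central.

Now the height. The top of this path amounts to a 19.3 kcal/mol barrier in electronic energy above the complex of the two partners at B3LYP-D3(BJ)/def2-SVP in the gas phase. On the same geometries, the second level yields a 21.5 kcal/mol barrier in electronic energy above the complex of the two partners at ωB97M-V/def2-TZVP//B3LYP-D3(BJ)/def2-SVP in the gas phase.

Next I ask of each new bond where its own change reaches the midpoint. For the carbon-carbon bond, C8-C5 is half changed at 60% of the stretch of the path in which the bonds change. For the oxygen-carbon bond, O1-C7 is half changed at 57% of that stretch.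

One stop remains, on the product side of the top. I look again at the same two contacts, which by now close the ring. There, 73% into the stretch of the path in which the bonds change, the electronic energy at B3LYP-D3(BJ)/def2-SVP in the gas phase stands at 13.2 kcal/mol above the complex of the two partners; C8-C5 is 1.99 Å long (bond order 0.64), O1-C7 is 1.78 Å long (0.70).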